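`FC(F)(F)[CH2:4]/[CH:5]=[CH:2]\[CH:8]=[CH:10]/[CH:11]=[CH2:9]`

The trifluoromethyl group sits on C4, the one saturated carbon of the chain, and C4 also bears two hydrogens, one of them named H4; the other reacting atom, C9, is an unsubstituted methylene end: `FC(F)(F)[CH2:4]/[CH:5]=[CH:2]\[CH:8]=[CH:10]/[CH:11]=[CH2:9]>>FC(F)(F)/[CH:4]=[CH:5]/[CH:2]=[CH:8]\[CH:10]=[CH:11]/[CH3:9]`. As drawn, from left to right, this step is a [1,7]-sigmatropic hydrogen shift.

Reading the reactant along its chain: C4, C5, C2, C8, C10, C11, C9, seven labelled carbons in that order, with the carbon of the trifluoromethyl group attached to C4. It is an open chain, a conjugated triene with no ring and no formal charge. The double bonds are C5-C2, C8-C10 and C11-C9, and the single bonds C2-C8 and C10-C11 link them. C5-C2 and C8-C10 are both drawn cis. The neighbours of the two reacting atoms are plain: C5, next to C4, bears one hydrogen, and C11, next to C9, bears one hydrogen.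

One bond forms and one breaks: H4-C9 forms, H4-C4 breaks. No carbon-carbon bond is made or lost outright. The remaining changes run along the chain as changes of order: C4-C5 rises to a double bond, C5-C2 drops to a single bond, C2-C8 rises to a double bond, C8-C10 drops to a single bond, C10-C11 rises to a double bond, and C11-C9 drops to a single bond.

New in the product: C9 is now a methyl group, and C4 bears the trifluoromethyl group and a single hydrogen. The new double bond C4-C5 is drawn trans, and the new double bonds C2-C8 and C10-C11 are drawn cis.

Barriers from the reactant at its lowest located minimum, in electronic energy, in the gas phase, on geometries optimised at B3LYP-D3(BJ)/def2-SVP. At B3LYP-D3(BJ)/def2-SVP this step's barrier is 21.2 kcal/mol, at B3LYP-D3(BJ)/def2-TZVP 23.9 kcal/mol: a move by +2.7 kcal/mol. Over 151 steps of the class, computed alike, that change has a median of +2.1 kcal/mol; its middle eight tenths run from +1.8 kcal/mol to +2.7 kcal/mol: this step lies at the upper edge of that span. The barrier at B3LYP-D3(BJ)/def2-SVP with the class's median added came within 0.6 kcal/mol of the barrier at B3LYP-D3(BJ)/def2-TZVP in eight of ten or more of these steps: allow for as much on a next step of the class. For this step the sum is 23.3 kcal/mol and the barrier at B3LYP-D3(BJ)/def2-TZVP 23.9 kcal/mol: 0.6 kcal/mol apart, within the allowance.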